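Question: which bonds are made and which are lost in the step `CC(=O)OC[CH2:9][C:4](=O)[N:2]=[N+:6]=[N-:8]>>CC(=O)OC[CH2:9][N:2]=[C:4]=O.[N:6]#[N:8]`, and what does the calculation say of it?

The step drawn here, read from left to right, is a Curtius rearrangement.

The reacting atoms sit at one end of the chain. C4 is a carbonyl carbon: it bears a doubly bonded oxygen and is bonded on one side to the methylene carbon C9 and on the other to N2, the inner nitrogen of an azide group. That azide group runs N2, N6, N8, with a double bond drawn between each pair of neighbours, a formal positive charge on N6 and a formal negative charge on N8. C9 is bonded to a second methylene carbon, and this one carries the oxygen of an acetate ester. The left side is one molecule, an acyl azide. The right side has two molecules: an isocyanate, whose chain ends in N2 and C4, and dinitrogen, made of N6 and N8. Both are drawn without formal charges. Two bonds break, C9-C4 and N2-N6, and one forms, C9-N2: C9 passes from C4 to N2. C4-N2 rises to a double bond, and in the isocyanate C4 stands between N2 and its oxygen, doubly bonded to each. N6 and N8 are joined by a triple bond.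

Electronic energies in the gas phase are used throughout; reaction energies are differences between the separate, relaxed molecules of the two sides; one set of geometries, optimised at B3LYP-D3(BJ)/def2-SVP, serves both levels. For this step the calculation gives a reaction energy of -44.5 kcal/mol at B3LYP-D3(BJ)/def2-SVP and of -53.3 kcal/mol at ωB97M-V/def2-TZVP: a shift of -8.8 kcal/mol. Within the class, over 224 counted steps, the same change of level shifts the reaction energy by -9.1 kcal/mol in the median, by -9.6 kcal/mol to -8.6 kcal/mol in eight of ten; this step, one of those counted, lies inside that span. For a further step of this class, the estimate of the reaction energy at ωB97M-V/def2-TZVP is the value at B3LYP-D3(BJ)/def2-SVP less 9.1 kcal/mol; 0.5 kcal/mol is the margin (how far that span reaches from its median); what the margin covers is the shift's spread among the counted steps, not the error of either level. For this step the rule yields -44.5 kcal/mol less 9.1 kcal/mol, that is -53.6 kcal/mol; the calculation at ωB97M-V/def2-TZVP has -53.3 kcal/mol, 0.3 kcal/mol away, inside the margin.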